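Notes to self on a hydrogen shift in a small diimine chain. The forecaster's first thought on seeing `C/[N:4]=[C:5](C)/[N:8]=[CH:3]/C` go to `C[NH:4][C:5](C)=[N+:8]=[C-:3]C` was that the product would be a costly thing to make. The forecaster reasoned that the hydrogen leaves a carbon and lands on a remote nitrogen without giving back a neutral conjugated chain. It reasoned that the product carries a positive central nitrogen next to a carbanionic carbon, and that such a species should lie well above the neutral starting chain. From that the forecaster inferred that the transition state should look like the product, so it guessed a late saddle point.

On the barrier, the forecaster argued that the groups on the reacting atoms would give scant help. The methyl group on the carbanionic carbon was thought to offer only slight stabilization through polarization, so that the carbon would keep a large share of the negative charge at the transition state. The methyl groups on the central carbon and on the receiving nitrogen were expected to make that nitrogen somewhat more basic, which the forecaster judged to be the one feature in favour of the transfer. It also reasoned that the chain would have to bring its two ends toward each other, and that this should cost energy and some conjugation. The forecaster concluded that the climb should exceed that of a degenerate hydrogen shift in a hydrocarbon. For the geometry, the forecaster expected the breaking bond to hydrogen to be clearly stretched, and it expected the new bond to nitrogen to be already close to its final length.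

Now what can be read straight off the drawings. H3 starts on C3, the imine carbon at one end, which also bears a methyl group. N4 sits at the other end of the chain and carries its own methyl group. Between them stand N8 and C5, the latter with a methyl group as well. C3-H3 breaks and N4-H3 forms. In the drawn product, C5-N4 drops to a single bond and C5-N8 rises to a double bond, while N8 takes a formal positive charge and C3 a formal negative one. The reacting atoms C3, N8, C5, N4 and H3 close a ring of five atoms at the transition state.

How does the transfer run? In the calculation the path has a single stage, and along the path C3-H3 and N4-H3 change together. At the start the calculation gives C3-H3 at 1.11 Å at the reactant end of the path. The saddle point then shows 1.15 Å for N4-H3 and 1.69 Å for C3-H3 at the transition state, and the finished amine has N4-H3 at 1.02 Å at the product end of the path.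

A convention before the electronic side: the bond orders are of Wiberg's kind, in the IAO basis and the charges are IAO charges, at B3LYP-D3(BJ)/def2-SVP. For the hydrogen in flight the calculation gives a bond order of 0.59 for N4-H3 at the transition state and a bond order of 0.31 for C3-H3. Put as progress, the two forming and breaking bonds have made 66% of their change in bond order on average, with a synchronicity of 0.99 at the transition state. The backbone has a bond order of 1.53 for C5-N4 at the transition state and a bond order of 1.24 for C5-N8. What about the charge on the carbon that gives up the hydrogen? The calculation gives a charge of 0.08 e on C3 at the reactant end of the path, against a charge of -0.11 e on C3 at the transition state. The hydrogen itself goes from a charge of 0.11 e on H3 at the reactant end of the path to a charge of 0.22 e on H3 at the transition state.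

Now the energies, with the convention stated once: barriers are counted from the minimum at the reactant end of the path; unless something else is named they are given in electronic energy, in the gas phase, at ωB97M-V/def2-TZVP//B3LYP-D3(BJ)/def2-SVP. For the climb, the same saddle point gives a barrier in electronic energy above the minimum at the reactant end of the path in the gas phase of 42.8 kcal/mol at B3LYP-D3(BJ)/def2-SVP, 45.3 kcal/mol at M06-2X/def2-TZVP and 43.8 kcal/mol at ωB97M-V/def2-TZVP. For the step as a whole the calculation gives a reaction energy of 37.1 kcal/mol in electronic energy between the minima at the two ends of the path at ωB97M-V/def2-TZVP//B3LYP-D3(BJ)/def2-SVP in the gas phase.

Then the verdicts, item by item. On the height of the climb: the blind forecast of 48.0 kcal/mol for the barrier in electronic energy above the minimum at the reactant end of the path at ωB97M-V/def2-TZVP//B3LYP-D3(BJ)/def2-SVP in the gas phase came out 4.2 kcal/mol too high. On where the saddle point sits along the path: the blind forecast that the transition state would be late holds: the saddle point is late. On the new bond to nitrogen: the blind forecast of 1.22 Å for N4-H3 at the transition state came out 0.07 Å too long, which counts as a hit. On the bond that the hydrogen leaves: the forecast of 1.42 Å for C3-H3 came out 0.27 Å too short.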